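`C[C:11]1=[C:6](C(F)(F)F)[C@H:8]2[O:9][C:10](=O)[C@:2]1(F)[CH:3]=[CH:1]2`

Four bridged lactones differ in the group on C6: how high is the barrier of their common reaction, and which other computed quantity changes with it from member to member?

Start with the atoms that react, read off the trifluoromethyl member, `C[C:11]1=[C:6](C(F)(F)F)[C@H:8]2[O:9][C:10](=O)[C@:2]1(F)[CH:3]=[CH:1]2`. Seen as a whole, the reactant is a six-membered carbon ring spanned by an ester bridge. The two bridgeheads are C2 and C8. C2 bears a fluorine atom and is bonded to C3, to C11 and to the carbonyl carbon C10. C8 bears a hydrogen atom and is bonded to C1, to C6 and to the ester oxygen O9. Three two-atom bridges join these bridgeheads: C3 and C1, linked by a double bond; C11 and C6, also linked by a double bond; and C10 and O9, the ester link. C11 carries a methyl group, and C6 carries the group that varies.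

The reaction of this member, as drawn, is `C[C:11]1=[C:6](C(F)(F)F)[C@H:8]2[O:9][C:10](=O)[C@:2]1(F)[CH:3]=[CH:1]2>>O=[C:10]=[O:9].C[c:11]1[c:2](F)[cH:3][cH:1][cH:8][c:6]1C(F)(F)F`. Two bonds break in the same step, C2-C10 and C8-O9, and the bridge made of C10 and O9 departs as carbon dioxide, in which O9-C10 rises to a double bond. No new bond joins atoms that were apart: one molecule simply gives two. What stays behind is a benzene ring with fluorine, methyl and the group on C6 on three neighbouring ring atoms. Among the ring bonds, C2-C11 and C8-C6 gain double-bond character.

All four members share this change. What differs is the group on C6: trifluoromethyl in the structure above, phenyl in `C[C:11]1=[C:6](c2ccccc2)[C@H:8]2[CH:1]=[CH:3][C@:2]1(F)[C:10](=O)[O:9]2`, methylthio in `CS[C:6]1=[C:11](C)[C@@:2]2(F)[CH:3]=[CH:1][C@@H:8]1[O:9][C:10]2=O` and bromo in `C[C:11]1=[C:6](Br)[C@@H:8]2[CH:1]=[CH:3][C@@:2]1(F)[C:10](=O)[O:9]2`. The labels are the same in all four, and each label below means the same atom in each member. C6 is bonded directly to C8, one of the two bridgehead carbons that give up a bond. Between C6 and C2 stands C11. C6 itself is an end of neither breaking bond, and the methyl group on C11 is a neighbour of the varied group in every member.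

As drawn, the members fall into groups by the atom that is attached to C6. In the trifluoromethyl and phenyl members that atom is carbon: a carbon with three fluorine atoms in the one, a ring carbon of a second benzene ring in the other. In the methylthio member it is sulfur, which carries a methyl group of its own. In the bromo member it is bromine, and the group ends at that atom. Two questions are open from here. How high is the barrier in each of these members? Does any other quantity change from member to member along with it?

The barrier comes first. Energies are given in electronic energy at ωB97M-V/def2-TZVP//B3LYP-D3(BJ)/def2-SVP in the gas phase, unless something else is named, and a barrier is counted from the reactant at its lowest located minimum. In the pair bound through carbon, the barrier in electronic energy above the reactant at its lowest located minimum at ωB97M-V/def2-TZVP//B3LYP-D3(BJ)/def2-SVP in the gas phase for the trifluoromethyl member, 18.4 kcal/mol, and that for the phenyl member, 19.1 kcal/mol, are about the same. In the pair bound through sulfur and bromine, the barrier in electronic energy above the reactant at its lowest located minimum at ωB97M-V/def2-TZVP//B3LYP-D3(BJ)/def2-SVP in the gas phase for the methylthio member, 19.5 kcal/mol, and that for the bromo member, 18.9 kcal/mol, are about the same. All four barriers lie within a range of 1.1 kcal/mol between the lowest and the highest value of the barrier in electronic energy above the reactant at its lowest located minimum at ωB97M-V/def2-TZVP//B3LYP-D3(BJ)/def2-SVP in the gas phase in the series. Beside it stands a range of 0.8 kcal/mol between the lowest and the highest value of the barrier in electronic energy above the reactant at its lowest located minimum at B3LYP-D3(BJ)/def2-SVP in the gas phase in the series.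

Does the energy of the overall change go along with these barriers? Every reaction ends in carbon dioxide and a benzene ring, and the products differ in the group on C6 alone. In rising order of the reaction energy in electronic energy between the separate, relaxed molecules of the two sides at ωB97M-V/def2-TZVP//B3LYP-D3(BJ)/def2-SVP in the gas phase: the bromo member, -46.3 kcal/mol, and the trifluoromethyl member, -45.8 kcal/mol, about the same; the methylthio member, -44.4 kcal/mol, and the phenyl member, -43.7 kcal/mol, about the same.

Next comes the transition state itself, and how much of the bond change it already holds. By bond order is meant the Wiberg bond order in the IAO basis, by charge the IAO charge, at B3LYP-D3(BJ)/def2-SVP. Where on the path does the saddle point lie? The transition state is early in all four members. Of the two bonds that break, which has come further? Take the trifluoromethyl group on C6 again. C8-O9 is further along than C2-C10 at the transition state of the trifluoromethyl member. The two shares are these: C2-C10 stands at 31% of its change in bond order at the transition state of the trifluoromethyl member, and C8-O9 stands at 47% of its change in bond order. What of the phenyl group, whose ring carbon is attached to C6? C2-C10 stands at 28% of its change in bond order at the transition state of the phenyl member, and C8-O9 stands at 49% of its change in bond order. And with sulfur attached to C6? C2-C10 stands at 29% of its change in bond order at the transition state of the methylthio member, and C8-O9 stands at 48% of its change in bond order. And with the bromo group? C2-C10 stands at 30% of its change in bond order at the transition state of the bromo member, and C8-O9 stands at 48% of its change in bond order.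

One quantity remains: the charge on the two atoms of the departing bridge at the transition state. Does it change from member to member? The oxygen end shows -0.38 e on O9 at the transition state of the trifluoromethyl member and -0.39 e on O9 at the transition state of the phenyl member. In the two remaining members the same atom shows -0.39 e on O9 at the transition state of the methylthio member and -0.39 e on O9 at the transition state of the bromo member. The carbon end shows 0.51 e on C10 at the transition state of the trifluoromethyl member and 0.51 e on C10 at the transition state of the phenyl member. The remaining pair shows 0.51 e on C10 at the transition state of the methylthio member and 0.51 e on C10 at the transition state of the bromo member.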